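The forecaster thought of the aldehyde first on seeing the two structures. What has to be known at the outset is what is drawn, and the step is `C[C:3]([CH:7]=[CH2:9])=[CH2:6].FC(F)[CH:5]=[O:2]>>C[C:3]1=[CH:7][CH2:9][C@H:5](C(F)F)[O:2][CH2:6]1`.

As drawn, from left to right, this step is a hetero-Diels-Alder reaction of a diene with a heterodienophile.

Here partner A is `[CH2:9]=[CH:7][C:3](=[CH2:6])C`, which bears C3, C6, C7 and C9, and partner B is `[O:2]=[CH:5]C(F)F`, which bears O2 and C5. The methyl group stands on C3 and the difluoromethyl group on C5. Two bonds form, C9-C5 and C6-O2. C7-C3 rises to a double bond. C9-C7 drops to a single bond, C3-C6 drops to a single bond, and C5-O2 drops to a single bond. The drawn product holds a six-membered ring of C3, C7, C9, C5, O2 and C6. The path examined is the exo one.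

What could be said from the drawing alone? The forecaster reasoned that the two fluorines should make the carbonyl a better acceptor for the diene's electrons. It reasoned that an uncatalysed neutral aldehyde would still be a sluggish partner. The loss of carbonyl pi bonding was expected to cost more than in an all-carbon case. The forecaster judged the height of the barrier from these opposing considerations. The forecaster expected C9-C5 to be the shorter contact at the transition state, because C5 would be the electrophilic end and C9 the more nucleophilic diene terminus, though the premise about C9 is probably mistaken, as the methyl group on C3 should make C6 the more nucleophilic one. C6-O2 was expected to be the longer contact, since oxygen would be the less electrophilic end. The forecaster concluded that the transition state should sit in the middle of the path, given those two contacts and a barrier of that size.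

Each of these claims needs a number, and each number needs a convention. Before any energy, then: unless the sentence names something else, read every energy as electronic energy at ωB97X-D/def2-SVP on geometries from B3LYP-D3(BJ)/def2-SVP in the gas phase and every barrier as measured from the separated molecules.

How do the two ends of the step compare? The calculation arrives at a reaction energy of -40.6 kcal/mol at ωB97X-D/def2-SVP//B3LYP-D3(BJ)/def2-SVP in the gas phase, in electronic energy, between the separate, relaxed molecules of the two sides.

What goes into the climb from the separated partners to the saddle point? The 24.2 kcal/mol of electronic energy to distort partner A, the 14.7 kcal/mol of electronic energy to distort partner B and the electronic interaction energy of -24.7 kcal/mol between them add up to the barrier of 14.2 kcal/mol in electronic energy above the separated molecules at B3LYP-D3(BJ)/def2-SVP in the gas phase.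

One further figure completes the energy question: a barrier of 18.0 kcal/mol at ωB97X-D/def2-SVP//B3LYP-D3(BJ)/def2-SVP in the gas phase, in electronic energy, above the separated molecules. The blind forecast of 24.0 kcal/mol for the barrier in electronic energy above the separated molecules at ωB97X-D/def2-SVP//B3LYP-D3(BJ)/def2-SVP in the gas phase came out 6.0 kcal/mol too high.

Now the geometry, where the question is how far apart the reacting atoms stand at the saddle point. The optimised structure has C9-C5 measuring 2.06 Å at the transition state. The forecast of 2.02 Å for C9-C5 came out 0.04 Å too short, which counts as a hit.

The second contact appears in the same structure, with C6-O2 measuring 2.08 Å. The forecast of 2.42 Å for C6-O2 came out 0.34 Å too long.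

What scale do these distances belong on? The path ends with C9-C5 measuring 1.54 Å at the product end of the path and C6-O2 measuring 1.42 Å.

Lengths alone leave open how much of each bond exists at the saddle point, and a second measure is needed. For this question, by bond order is meant the Wiberg bond order in the IAO basis, by charge the IAO charge, at B3LYP-D3(BJ)/def2-SVP.

How many stages does the path have? Along the path the bonds change in one stage.

What do the two new bonds carry at the saddle point? The bond order of C9-C5 at the transition state, 0.45, is larger than that of C6-O2, 0.32.

The bonds of the old framework have to be read as well. Partner A shows C7-C3 with a bond order of 1.37 at the transition state, C9-C7 with a bond order of 1.44 and C3-C6 with a bond order of 1.47. Partner B contributes C5-O2 with a bond order of 1.47.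

That leaves the position of the saddle point on the path, and the useful quantity is the share of each change already made. C9-C5 has made 45% of its change in bond order, and C6-O2 has made 33% of its change in bond order. The two forming bonds have made 39% of their change in bond order on average. The blind forecast that the transition state would be central does not hold: this is an early transition state.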